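Groups at the reacting atoms, read straight off the drawing: `CC(=O)[N-:6][N+:8](C)=[CH2:7].CC(=O)O[CH:2]=[CH2:3]>>CC(=O)O[C@H:2]1[CH2:7][N:8](C)[N:6](C(C)=O)[CH2:3]1`. In `CC(=O)[N-:6][N+:8](C)=[CH2:7]`, N6 carries the negative formal charge and an acetyl group. N8, its neighbour, carries the positive formal charge and a methyl group, and it is double-bonded to C7, a methylene end. In `CC(=O)O[CH:2]=[CH2:3]`, C2 carries one hydrogen and an acetoxy group, attached through oxygen, while C3 is the methylene end of the alkene. The step drawn here, read from left to right, is a 1,3-dipolar cycloaddition of an azomethine imine to an alkene.

Two bonds form. C7-C2 forms, joining the methylene carbon of the dipole to the acetoxy-bearing alkene carbon. N6-C3 forms, joining the acetyl-bearing nitrogen to the methylene end of the alkene. In the same step, C7-N8 drops to a single bond and C2-C3 drops to a single bond. What is new in `CC(=O)O[C@H:2]1[CH2:7][N:8](C)[N:6](C(C)=O)[CH2:3]1` is a neutral five-membered ring, with both formal charges gone, and C2 is now a ring stereocentre bearing the acetoxy group. The transition state of this step has the endo shape, with acetoxy as the reference group.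

In this class two molecules meet at the saddle point; its barriers here are measured from the separated molecules, at B3LYP-D3(BJ)/def2-SVP, on that level's own geometries and harmonic frequencies, each gas ideal at 1 atm, 298.15 K. Zero-point energy, thermal enthalpy and entropy all change on the way up; the first two changes, and minus the temperature times the third, make the electronic barrier a free energy of activation. For this step the calculation gives 6.1 kcal/mol in electronic energy and 20.6 kcal/mol in free energy: its correction is +14.5 kcal/mol. By itself the entropy term is +13.7 kcal/mol: two molecules that moved freely are one unit at the saddle point, and that motion is now vibration. 101 steps counted for the class: a median correction of +14.6 kcal/mol, four in five between +13.8 kcal/mol and +15.4 kcal/mol; this step's correction lies inside that range. On a further step of the class add 14.6 kcal/mol to the electronic barrier and keep a margin of 0.8 kcal/mol: that held in at least four of five counted steps. Here: 6.1 kcal/mol plus 14.6 kcal/mol makes 20.7 kcal/mol, against 20.6 kcal/mol computed: 0.1 kcal/mol apart, inside the margin.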